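Step to keep straight: `C[C:2]([CH:8]=[CH2:9])=[CH2:6].C[C:3](C)=[S:1]>>C[C:2]1=[CH:8][CH2:9][S:1][C:3](C)(C)[CH2:6]1`. The new bonds first: C6-C3 forms and C9-S1 forms. C6 is the methylene end of the diene on C2, the carbon that carries the methyl group, and C9 is the other methylene end, on C8. S1 and C3 are the two atoms of the carbon-sulfur double bond in `C[C:3](C)=[S:1]`. Around them, C3-S1 drops to a single bond, C6-C2 drops to a single bond, C8-C9 drops to a single bond, and C2-C8 rises to a double bond. The product, `CC1=CCSC(C)(C)C1`, is a six-membered ring with one sulfur atom and one ring double bond. The step drawn here, read from left to right, is a hetero-Diels-Alder reaction of a diene with a thiocarbonyl compound.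

Now the thing that trips me up: one saddle point, several honest numbers for its barrier. How high is it? Which kind of energy is being quoted, and counted from what?

Start with the convention. Here, unless something else is named, an energy here is an electronic energy at ωB97M-V/def2-TZVP on geometries from B3LYP-D3(BJ)/def2-SVP in the gas phase and a barrier is counted from the separated molecules. The bare figure for this step is a barrier of 14.7 kcal/mol above the separated molecules, in electronic energy at ωB97M-V/def2-TZVP//B3LYP-D3(BJ)/def2-SVP in the gas phase.

Now walk through the kinds of energy one at a time, keeping the separated molecules as the zero. With zero-point energy included, the calculation arrives at a barrier of 16.3 kcal/mol above the separated molecules, in electronic energy with zero-point energy at ωB97M-V/def2-TZVP//B3LYP-D3(BJ)/def2-SVP in the gas phase. Enthalpy is the next kind. The enthalpy of activation is the difference in enthalpy between the transition state and the starting molecules, with zero-point and thermal energy counted in. For this step it comes out as a barrier of 15.6 kcal/mol above the separated molecules, in enthalpy at ωB97M-V/def2-TZVP//B3LYP-D3(BJ)/def2-SVP in the gas phase. As a cross-check, the barrier, counted from the separated molecules, moves by 0.9 kcal/mol when enthalpy takes the place of electronic energy at B3LYP-D3(BJ)/def2-SVP in the gas phase: the two values count as about the same.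

Free energy comes next, with plain harmonic vibrations: the step stands at a barrier of 29.0 kcal/mol above the separated molecules, in free energy (harmonic, 1 atm) at ωB97M-V/def2-TZVP//B3LYP-D3(BJ)/def2-SVP in the gas phase. Then the treatment of the low modes, which brings a barrier of 29.4 kcal/mol above the separated molecules, in free energy (low modes after Grimme, 1 atm) at ωB97M-V/def2-TZVP//B3LYP-D3(BJ)/def2-SVP in the gas phase. Then the standard state. The harmonic figure becomes a barrier of 27.1 kcal/mol above the separated molecules, in free energy (harmonic, 1 M) at ωB97M-V/def2-TZVP//B3LYP-D3(BJ)/def2-SVP in the gas phase. The figure to remember for this step is a barrier of 27.5 kcal/mol above the separated molecules, in free energy (low modes after Grimme, 1 M) at ωB97M-V/def2-TZVP//B3LYP-D3(BJ)/def2-SVP in the gas phase.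

That was the kind of energy. From where is the barrier counted? Two partners offer two zeros: the separated molecules, used up to now, and the complex that they form, which is the minimum at the reactant end of the path. With the complex as zero, the saddle point stands at a barrier of 17.0 kcal/mol above the complex of the two partners, in electronic energy at ωB97M-V/def2-TZVP//B3LYP-D3(BJ)/def2-SVP in the gas phase. Keeping that zero, the free-energy figure is a barrier of 20.2 kcal/mol above the complex of the two partners, in free energy (low modes after Grimme, 1 M) at ωB97M-V/def2-TZVP//B3LYP-D3(BJ)/def2-SVP in the gas phase.

How far apart do the two zeros lie?

Counted from the complex of the two partners the barrier in electronic energy at B3LYP-D3(BJ)/def2-SVP in the gas phase is 3.5 kcal/mol higher than counted from the separated molecules. Keep basis-set superposition in mind: with a double-zeta basis, partners that sit close use each other's basis functions, so the complex and the saddle point both come out a few kcal/mol too low relative to the separated molecules.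

Where does the step lead? The step has a reaction energy of -32.1 kcal/mol between the minima at the two ends of the path, in electronic energy at B3LYP-D3(BJ)/def2-SVP in the gas phase. It also has a reaction energy of -35.1 kcal/mol between the minima at the two ends of the path, in electronic energy at ωB97M-V/def2-TZVP//B3LYP-D3(BJ)/def2-SVP in the gas phase.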